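Which bonds have to be made and which broken in `C/[CH:7]=[N+:2](/C)[O-:3].FC(F)[C:1]#[CH:8]>>C[C@H:7]1[N:2](C)[O:3][CH:8]=[C:1]1C(F)F`? C7-C1 forms and O3-C8 forms, and these two new bonds close the atoms C7, N2, O3, C8 and C1 into a ring of five atoms in the product. C7-N2 drops to a single bond. C1-C8, drawn as a triple bond on the left, stands as a double bond in the ring on the right. C1 carries the difluoromethyl group, C8 keeps its hydrogen, and C7 and N2 each carry a methyl group.

As drawn, from left to right, this step is a 1,3-dipolar cycloaddition of a nitrone to an alkyne.

What has to be known before any energy of this step can be trusted? To begin with, where the structures come from: the saddle point and the minima on both sides were optimised at B3LYP-D3(BJ)/def2-SVP in the gas phase, and every other level named below is a single point on those geometries. Three questions then stay open. How high is the saddle point above the starting molecules? How much energy separates the two ends of the step? And how far do these figures differ from level to level?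

A convention comes before the answers: barriers are counted from the separated molecules; unless something else is named they are given in electronic energy, in the gas phase, at B3LYP-D3(BJ)/def2-SVP. The geometry's own level gives a barrier in electronic energy above the separated molecules at B3LYP-D3(BJ)/def2-SVP in the gas phase that comes to 3.2 kcal/mol. Between the two ends of the step the calculation has a reaction energy of -55.4 kcal/mol in electronic energy between the separate, relaxed molecules of the two sides at B3LYP-D3(BJ)/def2-SVP in the gas phase.

Can a sceptic stop at those figures? Each belongs to one level, so the next thing to ask for is another level, beginning with a new basis set under the same functional name. That single point yields a barrier in electronic energy above the separated molecules at B3LYP-D3(BJ)/def2-TZVP//B3LYP-D3(BJ)/def2-SVP in the gas phase that comes to 9.4 kcal/mol. For the two ends it yields a reaction energy of -47.2 kcal/mol in electronic energy between the separate, relaxed molecules of the two sides at B3LYP-D3(BJ)/def2-TZVP//B3LYP-D3(BJ)/def2-SVP in the gas phase. What is the size of the shift, and in which direction? Set against B3LYP-D3(BJ)/def2-SVP, B3LYP-D3(BJ)/def2-TZVP//B3LYP-D3(BJ)/def2-SVP raises the barrier, counted from the separated molecules, by 6.2 kcal/mol, both in electronic energy in the gas phase.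

Now the basis set stays and the functional is a new one. Here the saddle point comes out with a barrier in electronic energy above the separated molecules at ωB97X-D/def2-TZVP//B3LYP-D3(BJ)/def2-SVP in the gas phase that comes to 11.9 kcal/mol. The two ends of the step stand at a reaction energy of -52.6 kcal/mol in electronic energy between the separate, relaxed molecules of the two sides at ωB97X-D/def2-TZVP//B3LYP-D3(BJ)/def2-SVP in the gas phase. And the shift for this level? Set against B3LYP-D3(BJ)/def2-SVP, ωB97X-D/def2-TZVP//B3LYP-D3(BJ)/def2-SVP raises the barrier, counted from the separated molecules, by 8.7 kcal/mol, both in electronic energy in the gas phase.

One level remains, with a third functional and a basis set of its own. Its single point returns a barrier in electronic energy above the separated molecules at M06-2X/6-31G(d)//B3LYP-D3(BJ)/def2-SVP in the gas phase that comes to 4.8 kcal/mol. The step as a whole carries a reaction energy of -60.5 kcal/mol in electronic energy between the separate, relaxed molecules of the two sides at M06-2X/6-31G(d)//B3LYP-D3(BJ)/def2-SVP in the gas phase. What is the shift this time? Set against B3LYP-D3(BJ)/def2-SVP, M06-2X/6-31G(d)//B3LYP-D3(BJ)/def2-SVP raises the barrier, counted from the separated molecules, by 1.6 kcal/mol, both in electronic energy in the gas phase.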